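What sits on the reacting atoms? In the triazine `c1n[cH:8][n:9][n:1][cH:6]1`, C6 and C8 each carry one hydrogen. C6 is bonded to N1 and to a ring carbon, C8 stands between N9 and the third ring nitrogen, and N1 and N9 are bonded to each other. In the alkyne `c1cncc(C[C:5]#[CH:2])c1`, C2 is the end of the triple bond and carries one hydrogen, while C5 carries a methylene group. That methylene group is bonded to a pyridine ring at a carbon meta to the ring nitrogen. The drawing ends at `c1cncc(C[c:5]2[cH:6]cn[cH:8][cH:2]2)c1` and `[N:1]#[N:9]`.

The step drawn here, read from left to right, is a Diels-Alder reaction of a triazine or pyridazine with an alkyne in which dinitrogen leaves in the same kinetic step. From the saddle point the path followed at this level leads down to the aromatic ring and dinitrogen; at the bicyclic adduct's geometry, far below the saddle point, it crosses a nearly flat shelf, falling only a little, without stopping at a minimum: on this path cycloaddition and loss of dinitrogen are one step.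

Which bonds change, and between which atoms? C6-C5 forms, which joins the triazine's C6 to the alkyne carbon bearing the methylene group. C8-C2 forms, which joins C8 to the alkyne carbon bearing hydrogen. On the triazine side, C6-N1 breaks and N9-C8 breaks. N1 and N9 leave as a pair, and N1-N9 is drawn triple in `N#N`. C5-C2, the triple bond of the alkyne, becomes a bond of the product's new six-membered ring. That ring runs through C5, C6, the unlabelled carbon, the unlabelled nitrogen, C8 and C2. C5 stands opposite that nitrogen, and the methylene group on C5 links the new ring to the pyridine ring.

The geometries are those optimised in the gas phase, and a solvent model enters by single-point energies on them; a barrier is counted from the separated molecules; one level serves throughout, B3LYP-D3(BJ)/def2-SVP, and the energies are electronic. This step has a barrier of 18.8 kcal/mol in a conductor-like polarizable continuum model of acetonitrile and one of 20.2 kcal/mol in the SMD (solvation model based on density) continuum model of acetonitrile; that makes a shift of +1.4 kcal/mol. Taking the 208 counted steps of the class together, the shifts centre on a median of +0.9 kcal/mol, with eight of ten inside +0.4 kcal/mol to +1.4 kcal/mol; this step is one of the counted; it lies at the upper edge of that span. Where a further step of this class comes in, the estimate of the barrier in the SMD model of acetonitrile is the value in the conductor-like model of acetonitrile plus 0.9 kcal/mol, the margin being 0.5 kcal/mol, the farthest that the span runs from its median; that margin is on the change of model alone; more than half of the median shift is margin here (0.5 kcal/mol of 0.9 kcal/mol): the direction carries to a further step, the size much less so. For the step at hand, 18.8 kcal/mol plus 0.9 kcal/mol gives 19.7 kcal/mol, and the calculation in the SMD model of acetonitrile has 20.2 kcal/mol, so that 0.5 kcal/mol lies between the two, inside the margin; with nothing added the gap would be 1.4 kcal/mol.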